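Question: how does `[O:6]=[CH:5]C[C:7]1([OH:1])[CH:4]=CC1` turn into `O=C1CC=CC(O)C1` in one step, and in what manner do its bonds change along the path?

Answer. Two bonds have to be made, C5-C4 and O6-H1, and two have to be broken, C7-C4 and O1-H1. The labelled reaction is `C1=[CH:4][C:7](C[CH:5]=[O:6])([OH:1])C1>>C1=[CH:4][CH:5]([OH:6])C[C:7](=[O:1])C1`. In the reactant, C7 is a member of a four-membered ring and carries the hydroxyl group O1-H1 as well as a side chain of one methylene group that ends in the aldehyde carbon C5. C4 is the alkene carbon of the small ring that is bonded to C7. When C4 leaves C7 and binds to C5, the side chain becomes part of the ring, so the product has a six-membered ring. In the same step H1 passes from O1 to O6. As drawn, C7-O1 rises to a double bond, giving the ketone, and C5-O6 drops to a single bond, giving the new alcohol. At the transition state the reacting atoms form a ring of six atoms.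

Three questions are open. Where on the path does the transition state lie? How high is the barrier? Does the hydrogen leave O1 while it arrives at O6, or are these separate events?

Two conventions come before any number. For the energies, unless something else is named, an energy here is an electronic energy at B3LYP-D3(BJ)/def2-SVP in the gas phase, and a barrier is counted from the minimum at the reactant end of the path. For the bonds, the bond orders are of Wiberg's kind, in the IAO basis.

The walk begins at the reactant end of the changing stretch, where the thing to look at is the distance from C4 to the aldehyde carbon and from H1 to the aldehyde oxygen. In the calculation, 1% into the stretch of the path in which the bonds change, the electronic energy at B3LYP-D3(BJ)/def2-SVP in the gas phase stands at 18.6 kcal/mol above the minimum at the reactant end of the path; C5-C4 is 2.49 Å long (bond order 0.03), O6-H1 is 1.79 Å long (0.08), C7-C4 is 1.67 Å long (0.89), O1-H1 is 0.98 Å long (0.78).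

The next thing to locate is the top of the profile. On this path the transition state lies at 37% of the stretch of the path in which the bonds change. The computed climb to it is a barrier of 46.5 kcal/mol in electronic energy above the minimum at the reactant end of the path at B3LYP-D3(BJ)/def2-SVP in the gas phase. A single-point energy on the same geometries yields a barrier of 51.4 kcal/mol in electronic energy above the minimum at the reactant end of the path at ωB97M-V/def2-TZVP//B3LYP-D3(BJ)/def2-SVP in the gas phase.

Beyond the top, the place to look is H1 between its two oxygen atoms, and C4 between its two carbon partners. The optimised path shows that 50% into the stretch of the path in which the bonds change, the electronic energy at B3LYP-D3(BJ)/def2-SVP in the gas phase stands at 34.6 kcal/mol above the minimum at the reactant end of the path; C5-C4 is 2.16 Å long (bond order 0.62), O6-H1 is 1.08 Å long (0.61), C7-C4 is 2.30 Å long (0.10), O1-H1 is 1.40 Å long (0.25).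

What remains is the question about the hydrogen and its two oxygen atoms. As for the transfer, along the path O1-H1 and O6-H1 change together.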